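`CC(C)/[CH:9]=[S+:6]/[O-:5].C[C:3](C)=[CH:7]C=O>>CC(C)[C@@H:9]1[S:6][O:5][C:3](C)(C)[C@@H:7]1C=O`

`CC(C)/[CH:9]=[S+:6]/[O-:5].C[C:3](C)=[CH:7]C(F)(F)F>>CC(C)[C@@H:9]1[S:6][O:5][C:3](C)(C)[C@@H:7]1C(F)(F)F`

Each of the two reactions drawn here, read from left to right, is a 1,3-dipolar cycloaddition of a sulfine (a thiocarbonyl oxide) to an alkene.

The sulfine is common to the formyl member and the trifluoromethyl member. Its carbon C9 carries one hydrogen and an isopropyl group and is double-bonded to S6; S6, with a formal positive charge, bears O5, with a formal negative charge. The alkene partners share a core as well: C3 carries two methyl groups and is double-bonded to C7, which carries one hydrogen. In both reactions two new bonds form, C9-C7 and O5-C3, so the terminal atoms of the sulfine, C9 and O5, join the two alkene carbons. C9-S6 drops to a single bond, and C7-C3 drops to a single bond. No pair of bonded atoms comes apart. The one group that is changed stands on C7: a formyl group in the formyl member, a trifluoromethyl group in the trifluoromethyl member. It therefore sits directly on a reacting atom, at one end of the new bond C9-C7. Each product is a saturated five-membered ring made up of C9, S6, O5, C3 and C7, with no formal charges. The ring carries the isopropyl group on C9, two methyl groups on C3 and the changed group on C7.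

Either member's barrier starts from the separated molecules; each structure is the one optimised at B3LYP-D3(BJ)/def2-SVP, whatever the level of its energy; the kind of energy and the medium stay the same throughout: electronic energy, in the gas phase; no lower barrier is named where the two lie within 1.0 kcal/mol.

The formyl member's barrier stands at 3.0 kcal/mol and the trifluoromethyl member's at 5.1 kcal/mol at B3LYP-D3(BJ)/def2-SVP; between the two lies a gap of 2.1 kcal/mol, the formyl member being the lower.

For the formyl member the barrier at ωB97M-V/def2-TZVP is 13.3 kcal/mol, for the trifluoromethyl member it is 17.7 kcal/mol: the two lie 4.4 kcal/mol apart, and the formyl member has the lower barrier.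

The barriers move by +10.3 kcal/mol for the formyl member and by +12.6 kcal/mol for the trifluoromethyl member between B3LYP-D3(BJ)/def2-SVP and ωB97M-V/def2-TZVP; the gap between the two, counted as the trifluoromethyl member's barrier less the formyl member's, changes from +2.1 kcal/mol to +4.4 kcal/mol, by 2.3 kcal/mol.

For the 436 pairs counted in this class, which 356 reactions make up, the median size of a barrier's move is 11.6 kcal/mol, that of a gap's move 0.7 kcal/mol; 1.1 kcal/mol or less holds for eight of ten gaps; counted over the 297 pairs whose gap is called at B3LYP-D3(BJ)/def2-SVP: the same order at ωB97M-V/def2-TZVP in 249, the other order in none, too close to call in 48; this pair is one of those counted.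

With a further pair of the class in view, carry the gap over from B3LYP-D3(BJ)/def2-SVP to ωB97M-V/def2-TZVP unchanged and allow 1.1 kcal/mol, which covers eight cases of ten; against a gap's 0.7 kcal/mol, a barrier's own median move is 11.6 kcal/mol: twice as much or more; what is counted is how the change of level carries through a pair, not the error of either level.

This pair's gap moves by 2.3 kcal/mol, beyond the 1.1 kcal/mol that eight of ten keep; the formyl member has the lower barrier at B3LYP-D3(BJ)/def2-SVP and at ωB97M-V/def2-TZVP alike: the order holds.

How often such an estimate holds was counted on some computed cases of the class; for further cases it may hold less often.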